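In `CC(=O)N(C)[C:9]1=[CH:5][C@@H:3](C)[S:1](=O)(=O)[CH2:4]1>>CC(=O)N(C)[C:9](/[CH:5]=[CH:3]/C)=[CH2:4].O=[S:1]=O`, C3-S1 and C4-S1 break. C3-C5 rises to a double bond, C9-C4 rises to a double bond, and C5-C9 drops to a single bond. C3 carries a methyl group, and C9 carries a nitrogen with methyl and acetyl groups. The reactant is a five-membered ring; its sulfur leaves with both oxygens, and an open-chain diene remains. The step drawn here, read from left to right, is a cheletropic loss of sulfur dioxide from a 3-sulfolene to a diene.

The saddle point and the minima on both sides were optimised at B3LYP-D3(BJ)/def2-SVP, and every other level discussed in this case is a single point on those geometries. What this case can show is confined to these levels and this one saddle point. How high is the barrier at the geometry's own level? What does each other level give? How far does each stand from the geometry's own level?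

Barriers are counted from the reactant at its lowest located minimum; unless something else is named they are given in electronic energy, in the gas phase, at B3LYP-D3(BJ)/def2-SVP. For the step as drawn, the calculation finds a 19.2 kcal/mol barrier in electronic energy above the reactant at its lowest located minimum at B3LYP-D3(BJ)/def2-SVP in the gas phase. The single point with the dispersion term removed gives a 19.0 kcal/mol barrier in electronic energy above the reactant at its lowest located minimum at B3LYP/def2-SVP//B3LYP-D3(BJ)/def2-SVP in the gas phase. With the basis set changed and the dispersion term restored, the computed figure is a 21.4 kcal/mol barrier in electronic energy above the reactant at its lowest located minimum at B3LYP-D3(BJ)/6-31G(d)//B3LYP-D3(BJ)/def2-SVP in the gas phase. Two further single points use other functionals on one common basis set. The first of these gives a 30.4 kcal/mol barrier in electronic energy above the reactant at its lowest located minimum at PBE0-D3(BJ)/def2-TZVP//B3LYP-D3(BJ)/def2-SVP in the gas phase. The second gives a 32.6 kcal/mol barrier in electronic energy above the reactant at its lowest located minimum at ωB97M-V/def2-TZVP//B3LYP-D3(BJ)/def2-SVP in the gas phase.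

What of the two sides of the step, the ring against the diene and sulfur dioxide? The geometry's own level gives a reaction energy in electronic energy between the separate, relaxed molecules of the two sides at B3LYP-D3(BJ)/def2-SVP in the gas phase that comes to 8.0 kcal/mol. The single point with the dispersion term removed gives a reaction energy in electronic energy between the separate, relaxed molecules of the two sides at B3LYP/def2-SVP//B3LYP-D3(BJ)/def2-SVP in the gas phase that comes to 1.0 kcal/mol. With the basis set changed, the calculation arrives at a reaction energy in electronic energy between the separate, relaxed molecules of the two sides at B3LYP-D3(BJ)/6-31G(d)//B3LYP-D3(BJ)/def2-SVP in the gas phase that comes to 11.1 kcal/mol. The next of the single points gives a reaction energy in electronic energy between the separate, relaxed molecules of the two sides at PBE0-D3(BJ)/def2-TZVP//B3LYP-D3(BJ)/def2-SVP in the gas phase that comes to 24.3 kcal/mol. The last gives a reaction energy in electronic energy between the separate, relaxed molecules of the two sides at ωB97M-V/def2-TZVP//B3LYP-D3(BJ)/def2-SVP in the gas phase that comes to 17.0 kcal/mol.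

The barriers can now be set against the geometry's own level, in the same order of levels. With the dispersion term removed, in electronic energy in the gas phase, the change from B3LYP-D3(BJ)/def2-SVP to B3LYP/def2-SVP//B3LYP-D3(BJ)/def2-SVP moves the barrier, counted from the reactant at its lowest located minimum, by 0.3 kcal/mol, which counts as about the same. For the change of basis set, in electronic energy in the gas phase, the change from B3LYP-D3(BJ)/def2-SVP to B3LYP-D3(BJ)/6-31G(d)//B3LYP-D3(BJ)/def2-SVP raises the barrier, counted from the reactant at its lowest located minimum, by 2.1 kcal/mol. With the first of the other functionals, in electronic energy in the gas phase, the change from B3LYP-D3(BJ)/def2-SVP to PBE0-D3(BJ)/def2-TZVP//B3LYP-D3(BJ)/def2-SVP raises the barrier, counted from the reactant at its lowest located minimum, by 11.2 kcal/mol. With the second of them, in electronic energy in the gas phase, the change from B3LYP-D3(BJ)/def2-SVP to ωB97M-V/def2-TZVP//B3LYP-D3(BJ)/def2-SVP raises the barrier, counted from the reactant at its lowest located minimum, by 13.3 kcal/mol.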